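Let us begin with what the board shows: `CC[C:4](C)=[N+:3]=[N-:6]` and `C[C:8]#[C:7]c1ccoc1`. In the first molecule C4 carries an ethyl group and a methyl group. C4 is bonded to N3, and N3 is bonded to the terminal N6. N3 carries the formal positive charge and N6 the formal negative one. In the second molecule the triple bond joins C7 and C8. C7 carries the furyl ring through one of its ring carbons, and C8 carries a methyl group. So each end of the triple bond has a different neighbour, and we have to ask which end meets which end of the other molecule.

There are two ways to join them, and each way forms two new bonds. Path 2 is drawn as `CC[C:4](C)=[N+:3]=[N-:6].C[C:8]#[C:7]c1ccoc1>>CC[C@@:4]1(C)[N:3]=[N:6][C:8](C)=[C:7]1c1ccoc1`. Here C4-C7 forms and N6-C8 forms, so the furyl-bearing carbon ends up next to the carbon with the ethyl and methyl groups. Path 1 is drawn as `CC[C:4](C)=[N+:3]=[N-:6].C[C:8]#[C:7]c1ccoc1>>CC[C@@:4]1(C)[N:3]=[N:6][C:7](c2ccoc2)=[C:8]1C`. Here C4-C8 forms and N6-C7 forms, so the furyl-bearing carbon ends up next to nitrogen. On either path C4-N3 drops to a single bond, C7-C8 drops to a double bond, and the product ring holds five atoms.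

What would one expect from the structures alone? The forecaster reasoned that the two alkyl groups on C4 would push electron density onto it, and that this end would be the nucleophilic one. It reasoned that conjugation with the furyl ring would concentrate the empty frontier orbital of the alkyne on C8. The forecaster expected that the best orbital match would pair C4 with C8 and N6 with C7. It reasoned that C4 should approach the carbon bearing the small methyl group in preference to the carbon bearing the furyl ring. The forecaster expected that path 1 would have the lower barrier. The forecaster thought that the furyl group would be a moderate perturbation on the alkyne, and that the gap between the two barriers would stay limited.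

What follows is electronic energy at ωB97M-V/def2-TZVP on geometries from B3LYP-D3(BJ)/def2-SVP in the gas phase, with each barrier counted from the separated molecules, wherever nothing else is named. On the order of the two barriers, the blind forecast that path 1 would have the lower barrier does not hold: the barrier in electronic energy above the separated molecules at ωB97M-V/def2-TZVP//B3LYP-D3(BJ)/def2-SVP in the gas phase on path 2, 12.4 kcal/mol, is lower than that on path 1, 14.2 kcal/mol. The blind forecast of 2.5 kcal/mol for the gap by which path 1 would lie below the other, both barriers taken in electronic energy above the separated molecules at ωB97M-V/def2-TZVP//B3LYP-D3(BJ)/def2-SVP in the gas phase, came out 4.3 kcal/mol too large.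

Now we go to the saddle points themselves, where on each path the reacting atoms form a ring of five atoms. We need our yardstick on the board for this. The charges are IAO charges and the bond orders are of Wiberg's kind, in the IAO basis, at B3LYP-D3(BJ)/def2-SVP. In the calculation, path 2 shows C4-C7 at 2.34 Å and N6-C8 at 2.23 Å at the transition state of path 2. The optimised structure on the other path has C4-C8 at 2.31 Å and N6-C7 at 2.33 Å at the transition state of path 1. As for the position along the path, the transition state is early in both paths.

Next we look at the two alkyne carbons, where the paths differ in what each carbon meets. Path 2 carries a charge of -0.12 e on C7 at the transition state of path 2 and a charge of -0.04 e on C8. Path 1 carries a charge of -0.09 e on C7 at the transition state of path 1 and a charge of -0.08 e on C8. For the atoms of the other molecule, the two paths are about the same in the charge on C4 and the charge on N6, all at the transition state.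

Back to the energies, with the geometries in front of us. The barrier in electronic energy above the separated molecules at ωB97M-V/def2-TZVP//B3LYP-D3(BJ)/def2-SVP in the gas phase of path 2 lies 1.8 kcal/mol below that of path 1, and path 2 is favoured over path 1, of the paths computed. Turning to the product side, the reaction energy in electronic energy between the separate, relaxed molecules of the two sides at ωB97M-V/def2-TZVP//B3LYP-D3(BJ)/def2-SVP in the gas phase on path 1, -60.6 kcal/mol, and that on path 2, -61.0 kcal/mol, are about the same. We close with the energies taken from the geometry calculation itself: the barrier in electronic energy above the separated molecules at B3LYP-D3(BJ)/def2-SVP in the gas phase on path 1, 11.2 kcal/mol, is higher than that on path 2, 9.6 kcal/mol.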